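Which bonds have to be made and broken in `CC(=O)[C:4]1([OH:2])[NH:7][CH:8]1C.[O:3]=[CH2:6]>>CC(=O)[C:4](=[O:2])[NH:7][CH:8](C)[CH2:6][OH:3]`?

C8-C6 and O3-H2 have to be made, and C8-C4 and O2-H2 have to be broken. A carbon-carbon bond forms, a hydrogen-oxygen bond forms, a carbon-carbon bond breaks, a hydrogen-oxygen bond breaks, a carbon-oxygen single bond becomes a double bond and a carbon-oxygen double bond becomes a single bond: this step and the other members of its class, steps that start from two molecules, taken from a public data set and computed anew, share this pattern of bonds. The class takes in which changing bonds share an atom and leaves out all else in a structure; in size the members go up to 10 non-hydrogen atoms.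

Take the two molecules in turn. One of them, `CC(=O)[C:4]1([OH:2])[NH:7][CH:8]1C`, is an aziridine, its three-membered ring made up of C4, N7 and C8. C4 carries four bonds to non-hydrogen atoms: N7 and C8 in the ring, O2 of a hydroxyl group whose hydrogen is H2, and the carbonyl carbon of an acetyl group. N7 bears one hydrogen, and C8 bears a methyl group and one hydrogen. The other molecule, `[CH2:6]=[O:3]`, is formaldehyde, with C6 as a methylene end doubly bonded to O3.

C8-C4 is a bond of the three-membered ring, so the ring opens in this step. C8-C6 joins the ring carbon C8 to the carbon of formaldehyde, and O3-H2 gives the oxygen of formaldehyde the hydrogen of the hydroxyl group. C4-O2 rises to a double bond, and C6-O3 drops to a single bond. At the saddle point six of the seven named atoms form a ring, and the other labelled atom lies outside it.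

The product, `CC(=O)[C:4](=[O:2])[NH:7][CH:8](C)[CH2:6][OH:3]`, is an open chain. C4 now bears O2 as a carbonyl oxygen, and C8 bears the new methylene carbon C6, which carries the new hydroxyl group of O3 and the former H2.

The two barriers told here count from the separated molecules; in this class two molecules meet at the saddle point; all at B3LYP-D3(BJ)/def2-SVP, geometries and harmonic frequencies too, as ideal gases at 298.15 K and 1 atm each. A Gibbs free energy of activation adds to the electronic barrier the changes in zero-point energy, thermal enthalpy and, times minus the temperature, entropy. This step's barrier is 22.0 kcal/mol in electronic energy and 34.3 kcal/mol in free energy: a correction of +12.3 kcal/mol. Two molecules become one unit at the saddle point, so free motion turns into vibration: the entropy term alone comes to +13.5 kcal/mol. Counted over 109 of the class's steps, the correction has a median of +10.8 kcal/mol; the middle four fifths reach from +9.4 kcal/mol to +12.7 kcal/mol; the step told here lies inside that range. To estimate a further step of this class, add 10.8 kcal/mol to its electronic barrier and expect to be within 1.9 kcal/mol, as for at least four in five counted steps. 22.0 kcal/mol plus 10.8 kcal/mol makes 32.8 kcal/mol; computed: 34.3 kcal/mol; the gap, 1.5 kcal/mol, lies inside the margin. On the same geometries the more reliable ωB97M-V/def2-TZVP gives this step an electronic barrier of 30.3 kcal/mol.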